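`C/[N+:7]([CH2-:2])=[CH:1]/[C:8](C)=O.CO[CH:6]=[CH2:4]>>CO[C@@H:6]1[C@@H:1]([C:8](C)=O)[N:7](C)[CH2:2][CH2:4]1`

`C/[N+:7]([CH2-:2])=[CH:1]/C.CO[CH:6]=[CH2:4]>>CO[C@H:6]1[C@H:1](C)[N:7](C)[CH2:2][CH2:4]1`

The two reactions drawn here belong to one class: read from left to right, each is a 1,3-dipolar cycloaddition of an azomethine ylide to an alkene.

The acetyl member and the methyl member share one alkene, methyl vinyl ether, in which C6 carries the methoxy group and C4 is the terminal methylene carbon. Their ylides share a core: C2 is a methylene end with a formal negative charge, N7 bears a methyl group and a formal positive charge, and C1 is joined to N7 by a double bond. In each reaction two bonds form, C1-C6 and C2-C4, and no bond breaks as drawn. C6-C4 drops to a single bond. N7 stands neutral in the products, with three single bonds. The one group that is changed sits on C1, an atom that gains a bond: the acetyl member has an acetyl group there, attached through its carbonyl carbon C8, and the methyl member has a methyl group. Each product is a pyrrolidine, a saturated ring of five atoms running N7, C1, C6, C4, C2. The methoxy group stands on C6 and the methyl group on N7. The acetyl member's carbonyl group remains intact outside the ring.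

The kind of energy and the medium stay the same throughout: electronic energy, in the gas phase; a gap is called only where it is larger than 1.0 kcal/mol; no structure is optimised anew for either level: the geometries are those of B3LYP-D3(BJ)/def2-SVP; either member's barrier starts from the separated molecules.

The acetyl member's barrier stands at 6.8 kcal/mol and the methyl member's at 4.8 kcal/mol at M06-2X/def2-TZVP; between the two lies a gap of 2.0 kcal/mol, the methyl member being the lower.

For the acetyl member the barrier at ωB97M-V/def2-TZVP is 6.5 kcal/mol, for the methyl member it is 4.6 kcal/mol, a gap of 1.9 kcal/mol with the methyl member as the lower.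

Set against M06-2X/def2-TZVP, ωB97M-V/def2-TZVP moves the acetyl member's barrier by -0.3 kcal/mol and the methyl member's by -0.2 kcal/mol; the gap between the two, counted as the methyl member's barrier less the acetyl member's, changes from -2.0 kcal/mol to -1.9 kcal/mol, by 0.1 kcal/mol.

Across 93 counted pairs of 110 reactions in this class, a barrier's move has a median size of 0.2 kcal/mol, a gap's move one of 0.2 kcal/mol, and eight of ten gaps move by no more than 0.4 kcal/mol; of the 60 pairs whose gap is called at M06-2X/def2-TZVP, the order at ωB97M-V/def2-TZVP is the same in 56, the reverse in none and too close to call in 4; this pair is among those counted.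

Should a further pair of this class come up, the gap at ωB97M-V/def2-TZVP is estimated as the gap at M06-2X/def2-TZVP, plus or minus 0.4 kcal/mol in eight cases of ten; the barriers themselves move no further in this class: 0.2 kcal/mol in the median against 0.2 kcal/mol; these numbers are on the change of level alone, not on how true either level is.

This pair's gap moves by 0.1 kcal/mol, within the allowance of 0.4 kcal/mol; the methyl member has the lower barrier at M06-2X/def2-TZVP and at ωB97M-V/def2-TZVP alike: the order holds.

How often such an estimate holds was counted on some computed cases of the class; for further cases it may hold less often.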